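Which bonds have to be made and broken in `CO[C@H:7]1[CH:6]=[C:2](Br)[C:5]1=O>>CO/[CH:7]=[CH:6]/[C:2](Br)=[C:5]=O`? The step drawn here, read from left to right, is an electrocyclic ring opening of a cyclobutenone to a vinylketene. Let us take the list. One bond breaks, C5-C7, and no bond forms between atoms that were apart. Nothing enters and nothing leaves, either: one molecule goes in, and an isomer of it comes out. What about the other three changes? They are changes of order along bonds that are already there. C5-C2 rises to a double bond, C6-C7 rises to a double bond, and C2-C6 drops to a single bond.

Now, what are you looking at in the reactant, `CO[C@H:7]1[CH:6]=[C:2](Br)[C:5]1=O`? You see a ring of four carbons, C5, C2, C6 and C7, with its one carbon-carbon double bond at C2-C6. C5 is the carbonyl carbon, and it is bonded to both C2 and C7. What sits on the other ring atoms? C2 bears the bromine, C6 bears a hydrogen, and C7 bears a hydrogen and the methoxy group. C7 is the one stereocentre of the molecule, drawn with a defined configuration. Notice that the bond that breaks joins the carbonyl carbon to the carbon with the methoxy group.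

And what is new in the product, `CO/[CH:7]=[CH:6]/[C:2](Br)=[C:5]=O`? The ring is open, and the four carbons now run as a chain, C7, C6, C2, C5. C5 has two double bonds, one to its oxygen and one to C2, which keeps the bromine. C7 has lost its stereocentre and is now an alkene carbon with the methoxy group, drawn trans to C2 across C6-C7.

On geometries from B3LYP-D3(BJ)/def2-SVP throughout: electronic energies in the gas phase, with barriers from the reactant at its lowest located minimum. At B3LYP-D3(BJ)/def2-SVP this step's barrier is 21.2 kcal/mol, at B3LYP-D3(BJ)/def2-TZVP 20.2 kcal/mol: a move by -1.0 kcal/mol. Of its class 578 steps are computed alike: for them that move has a median of -1.3 kcal/mol, and eight of ten lie between -2.1 kcal/mol and -0.7 kcal/mol: this step lies inside that span. In eight of ten or more of these steps the class's median, added to the barrier at B3LYP-D3(BJ)/def2-SVP, gave the barrier at B3LYP-D3(BJ)/def2-TZVP to within 0.8 kcal/mol: on a next step of the class computed alike allow for that much. Tried on this step: 19.9 kcal/mol expected, 20.2 kcal/mol found at B3LYP-D3(BJ)/def2-TZVP: off by 0.3 kcal/mol, inside the allowance.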